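The reaction as drawn is `[N-:4]=[N+:6]=[O:2].CC(C)[C:9]#[C:1]C>>CC(C)[c:9]1[n:4][n:6][o:2][c:1]1C`, and the groups next to the reacting atoms can be read from it directly: an isopropyl group stands on C9 and a methyl group on C1, the two carbons of the alkyne. As drawn, from left to right, this step is a 1,3-dipolar cycloaddition of nitrous oxide to an alkyne. Nitrous oxide, `[N-:4]=[N+:6]=[O:2]`, is a chain of three atoms with N4 and O2 at its ends and N6 between them; N4 carries a formal negative charge and N6 a formal positive one. The alkyne `CC(C)[C:9]#[C:1]C` holds its triple bond between C1 and C9. The product `CC(C)[c:9]1[n:4][n:6][o:2][c:1]1C` is one neutral molecule built on a ring of five atoms, in the order O2, N6, N4, C9, C1. No connection drawn on the reactant side is gone: the double bonds O2-N6 and N6-N4 and the triple bond C1-C9 appear in the product as bonds of the ring. Two bonds are new on the product side: O2-C1 joins the oxygen end to the methyl-bearing carbon, and N4-C9 joins the nitrogen end to the isopropyl-bearing carbon. In this class two molecules become one; geometries, harmonic frequencies and energies are all computed at B3LYP-D3(BJ)/def2-SVP in the gas phase; the two reaction energies told here are taken between the separate, relaxed molecules of the two sides, as the product side's energy less the reactant side's. A correction of +3.3 kcal/mol leads from this step's reaction energy of -45.4 kcal/mol in electronic energy to -42.1 kcal/mol with zero-point energy. Zero-point energy is what vibrations hold even at absolute zero, and the correction is its change from the reactant side to the product side; one molecule made from two has more vibrations than the two had together. Whatever the class, over 30,156 computed steps in which two molecules become one, the largest with 28 non-hydrogen atoms, the median correction is +4.5 kcal/mol, four in five from +3.4 kcal/mol to +5.6 kcal/mol; so the rule by the count of molecules reads, for a step of no known class: its electronic reaction energy plus 4.5 kcal/mol, with 1.1 kcal/mol as the margin. That count is mostly of cycloadditions, though, and a whole class of any kind can lie outside its margin. The 119 steps counted for this class have their median correction at +3.6 kcal/mol, and four in five of the corrections lie between +3.3 kcal/mol and +3.8 kcal/mol; this step's own correction lies at the lower end of that range. For a further step of the class: add 3.6 kcal/mol to its electronic reaction energy to obtain the one with zero-point energy; margin 0.3 kcal/mol, and at least four in five of the counted corrections lie that near the median; neither margin says how accurate a reaction energy is at this level: each measures the spread of the correction. On this step the rule by the count of molecules gives -40.9 kcal/mol against -42.1 kcal/mol computed: 1.2 kcal/mol apart, outside the count's margin of 1.1 kcal/mol. By the class's median, -45.4 kcal/mol plus 3.6 kcal/mol, the estimate for this step is -41.8 kcal/mol: a gap of 0.3 kcal/mol to the computed -42.1 kcal/mol, inside the class's margin of 0.3 kcal/mol; here the class's rule comes nearer.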